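Start with the drawing, `C[C:6](C)(/[CH:4]=[CH:1]/c1c(F)c(F)c(F)c(F)c1F)[S:5][C:9]#[N:8]>>C[C:6](C)=[CH:4][C@@H:1](c1c(F)c(F)c(F)c(F)c1F)[N:8]=[C:9]=[S:5]`. C6 bears two methyl groups and S5, and S5 carries the cyano group, C9 and N8. C6 is joined to C4, C4 is double-bonded to C1, and C1 bears a hydrogen and a pentafluorophenyl ring. On paper the job is clear: N8-C1 forms and S5-C6 breaks, through a ring of six atoms at the transition state. C6-C4 and S5-C9 rise to double bonds, C4-C1 drops to a single bond, and C9-N8 drops from a triple to a double bond.

The second member, `C[C:6](C)(/[CH:4]=[CH:1]/c1ccc(Cl)cc1)[S:5][C:9]#[N:8]`, has a 4-chlorophenyl ring on C1 and is the same everywhere else. The one change stands directly on an atom that gains a bond.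

The forecaster reasoned that the sulfur piece would take on negative character as S5-C6 breaks, with C6, C4 and C1 sharing positive charge. It reasoned that the ring on C1 would help to carry that charge. A 4-chlorophenyl ring should support it adequately. The forecaster judged that a pentafluorophenyl ring would withdraw electrons too strongly to offer that support. An electron-poor C1 might also be a better target for the nitrogen, but the forecaster concluded that the breaking at C6 would count for more. It expected the 4-chlorophenyl member to have the lower barrier, and it guessed a gap between the two.

The setting, unless another is named: electronic energy, ωB97M-V/def2-TZVP//B3LYP-D3(BJ)/def2-SVP, the gas phase, with a barrier measured from the minimum at the reactant end of the path. The blind forecast that the 4-chlorophenyl member would have the lower barrier holds: the barrier in electronic energy above the minimum at the reactant end of the path at ωB97M-V/def2-TZVP//B3LYP-D3(BJ)/def2-SVP in the gas phase for the pentafluorophenyl member, 24.1 kcal/mol, is higher than that for the 4-chlorophenyl member, 22.8 kcal/mol. On the size of the gap, the blind forecast of 2.5 kcal/mol for the gap by which the 4-chlorophenyl member would lie below the other, both barriers taken in electronic energy above the minimum at the reactant end of the path at ωB97M-V/def2-TZVP//B3LYP-D3(BJ)/def2-SVP in the gas phase, came out 1.2 kcal/mol too large, which counts as a hit. With the ring on C1 swapped, the barrier in electronic energy above the minimum at the reactant end of the path at ωB97M-V/def2-TZVP//B3LYP-D3(BJ)/def2-SVP in the gas phase of the 4-chlorophenyl member lies 1.3 kcal/mol below that of the pentafluorophenyl member.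

Now to the two transition states. By bond order is meant the Wiberg bond order in the IAO basis, by charge the IAO charge, at B3LYP-D3(BJ)/def2-SVP. Take the bond forming at C1, the atom that carries the ring, and the bond breaking at the other end of the three-carbon chain. The pentafluorophenyl member shows 2.16 Å for N8-C1 and 2.97 Å for S5-C6 at the transition state of the pentafluorophenyl member. The 4-chlorophenyl member shows 2.18 Å for N8-C1 and 3.01 Å for S5-C6 at the transition state of the 4-chlorophenyl member. The two members are about the same in the N8-C1 distance, the charge on N8, the charge on C6 and the charge on C1, all at the transition state.

The breaking bond is where the two part company. S5-C6 at the transition state of the pentafluorophenyl member, 2.97 Å, is shorter than that bond at the transition state of the 4-chlorophenyl member, 3.01 Å. The sulfur on that bond carries a charge too: the charge on S5 at the transition state of the pentafluorophenyl member, -0.08 e, is more positive than that at the transition state of the 4-chlorophenyl member, -0.11 e.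

How do the two bonds stand against each other within each member? At the transition state of the pentafluorophenyl member, S5-C6 is further along than N8-C1, and at the transition state of the 4-chlorophenyl member, S5-C6 is further along than N8-C1. As for the place on the path, the transition state is central in both members.

The step ends with nitrogen on C1 and the double bond between C4 and C6. The reaction energy in electronic energy between the minima at the two ends of the path at ωB97M-V/def2-TZVP//B3LYP-D3(BJ)/def2-SVP in the gas phase for the pentafluorophenyl member, -0.5 kcal/mol, is higher than that for the 4-chlorophenyl member, -1.7 kcal/mol.

The method used for the geometries gives its own pair of barriers. The pentafluorophenyl member has a 14.9 kcal/mol barrier in electronic energy above the minimum at the reactant end of the path at B3LYP-D3(BJ)/def2-SVP in the gas phase for the pentafluorophenyl member. The 4-chlorophenyl member has a 13.7 kcal/mol barrier in electronic energy above the minimum at the reactant end of the path at B3LYP-D3(BJ)/def2-SVP in the gas phase for the 4-chlorophenyl member.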